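Question: for the rearrangement `C1CC1/[CH:5]=[CH:8]/[O:4][CH2:6][CH:2]=[CH2:9]>>C1CC1[C@H:5]([CH2:9][CH:2]=[CH2:6])[CH:8]=[O:4]`, how high is the barrier, and what else can be quoted under that name for the same saddle point?

Start with the groups on the reacting atoms of `C1CC1/[CH:5]=[CH:8]/[O:4][CH2:6][CH:2]=[CH2:9]`. C5 carries a cyclopropyl ring and is double-bonded to C8. C8 is bonded to the ether oxygen O4. O4 carries the methylene C6, which is bonded to C2, and C2 is double-bonded to the unsubstituted methylene end C9. To reach `C1CC1[C@H:5]([CH2:9][CH:2]=[CH2:6])[CH:8]=[O:4]`, C5-C9 forms and O4-C6 breaks. C8-O4 rises to a double bond and C6-C2 rises to a double bond, while C5-C8 drops to a single bond and C2-C9 drops to a single bond. C8 ends as the carbon of an aldehyde, and C5 becomes a stereocentre. At the transition state the reacting atoms form a ring of six atoms in a chair shape.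

From the structures alone, the forecaster reasoned that the parent allyl vinyl ether sets the scale of the barrier. It reasoned that the cyclopropyl group on C5 would stabilise a carbon that it pictured as partly radical-like or cation-like at the transition state, so the barrier should come out slightly under that of the parent. The forecaster thought that the unsubstituted allyl part would change nothing. For the reaction energy, the forecaster argued that a strong carbonyl double bond would replace a weaker enol ether double bond, so the step should release energy, and it expected the lost conjugation of the enol ether with the cyclopropyl ring to take something away from that release.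

An energy needs its convention: the level is ωB97M-V/def2-TZVP//B3LYP-D3(BJ)/def2-SVP in the gas phase and the energies are given in electronic energy, unless something else is named; a barrier is counted from the reactant at its lowest located minimum. For this saddle point the calculation gives a barrier of 31.3 kcal/mol in electronic energy above the reactant at its lowest located minimum at ωB97M-V/def2-TZVP//B3LYP-D3(BJ)/def2-SVP in the gas phase. On the height of the climb, the blind forecast of 27.0 kcal/mol for the barrier in electronic energy above the reactant at its lowest located minimum at ωB97M-V/def2-TZVP//B3LYP-D3(BJ)/def2-SVP in the gas phase lies 4.3 kcal/mol under the calculated value. Across the whole step the computed result is a -17.2 kcal/mol reaction energy in electronic energy between the separate, relaxed molecules of the two sides at ωB97M-V/def2-TZVP//B3LYP-D3(BJ)/def2-SVP in the gas phase. The blind forecast of -18.0 kcal/mol for the reaction energy in electronic energy between the separate, relaxed molecules of the two sides at ωB97M-V/def2-TZVP//B3LYP-D3(BJ)/def2-SVP in the gas phase lies 0.8 kcal/mol under the calculated value and counts as a hit.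

Next, the level of theory: keeping the structures of the saddle point and of the minima on both sides as B3LYP-D3(BJ)/def2-SVP gave them, the barrier in electronic energy above the reactant at its lowest located minimum in the gas phase is 25.7 kcal/mol at B3LYP-D3(BJ)/def2-SVP, 27.3 kcal/mol at PBE0-D3(BJ)/def2-TZVP, 30.3 kcal/mol at ωB97X-D/6-311+G(d,p), 31.4 kcal/mol at ωB97X-D/def2-TZVP and 31.3 kcal/mol at ωB97M-V/def2-TZVP. Set against the level of the geometry, in electronic energy in the gas phase, the change from B3LYP-D3(BJ)/def2-SVP to PBE0-D3(BJ)/def2-TZVP//B3LYP-D3(BJ)/def2-SVP raises the barrier, counted from the reactant at its lowest located minimum, by 1.6 kcal/mol. With another functional, in electronic energy in the gas phase, the change from B3LYP-D3(BJ)/def2-SVP to ωB97X-D/6-311+G(d,p)//B3LYP-D3(BJ)/def2-SVP raises the barrier, counted from the reactant at its lowest located minimum, by 4.6 kcal/mol. With that functional and the other basis set, in electronic energy in the gas phase, the change from B3LYP-D3(BJ)/def2-SVP to ωB97X-D/def2-TZVP//B3LYP-D3(BJ)/def2-SVP raises the barrier, counted from the reactant at its lowest located minimum, by 5.8 kcal/mol.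

The medium comes at the end. For acetonitrile, going from the gas phase to a conductor-like polarizable continuum model of acetonitrile at B3LYP-D3(BJ)/def2-SVP, in electronic energy, lowers the barrier, counted from the reactant at its lowest located minimum, by 1.2 kcal/mol, whereas going from the gas phase to the SMD (solvation model based on density) continuum model of acetonitrile at B3LYP-D3(BJ)/def2-SVP, in electronic energy, moves the barrier, counted from the reactant at its lowest located minimum, by 0.8 kcal/mol, which counts as about the same. For toluene, going from the gas phase to a conductor-like polarizable continuum model of toluene at B3LYP-D3(BJ)/def2-SVP, in electronic energy, moves the barrier, counted from the reactant at its lowest located minimum, by 0.6 kcal/mol, which counts as about the same, and going from the gas phase to the SMD (solvation model based on density) continuum model of toluene at B3LYP-D3(BJ)/def2-SVP, in electronic energy, moves the barrier, counted from the reactant at its lowest located minimum, by 0.5 kcal/mol, which counts as about the same.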